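I start with the groups, atom by atom. The azide is `C[N:8]=[N+:9]=[N-:4]`. A methyl group sits on N8. N9 stands between N8 and N4. N4 is the end nitrogen and carries nothing. The alkene is `CC(C)[C:3](C)=[CH2:6]`. C6 is a methylene end with two hydrogens. C3 is the other alkene carbon. It carries a methyl group and an isopropyl group and has no hydrogen at all. So each molecule has one substituted end and one bare end.

Now the fork. Each path must make two new bonds and close a ring of five atoms. Each alkene carbon has to bond to one end of the azide. That leaves two ways to pair them, and I go by their names. On the substituted carbon at terminal nitrogen path, N4-C3 forms and N8-C6 forms, and the product is `CC(C)[C@@:3]1(C)[CH2:6][N:8](C)[N:9]=[N:4]1`. On the substituted carbon at substituted nitrogen path, N8-C3 forms and N4-C6 forms, and the product is `CC(C)[C@@:3]1(C)[CH2:6][N:4]=[N:9][N:8]1C`. In this second product N8, with its methyl group, is bonded straight to C3. In the other product N8 is bonded to C6, and C3 is bonded to the unsubstituted N4. On both paths C6-C3 drops to a single bond. N8-N9 drops to a single bond as well.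

What would one expect from the structures alone? The forecaster reasoned that an alkene with only alkyl groups would be the nucleophile. It reasoned that the azide would be the weakly electrophilic partner. The forecaster thought that the filled orbital of the alkene would have its larger lobe on C6. It mistakenly thought that the empty orbital of the azide would have its larger lobe on N8, when that lobe is in fact on the end nitrogen, N4. On that premise, matching large lobe to large lobe should pair C6 with N8 and C3 with N4. The forecaster argued that C3 on N8 would bring the isopropyl group and two methyl groups around one new bond. It reasoned that C3 on N4 would keep that carbon away from the methyl group on N8. The forecaster expected that the substituted carbon at terminal nitrogen path would have the lower barrier, and it expected a definite gap between the two paths.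

Time for energies. Unless the sentence names something else, read every energy as electronic energy at ωB97M-V/def2-TZVP on geometries from B3LYP-D3(BJ)/def2-SVP in the gas phase and every barrier as measured from the separated molecules. The blind forecast that the substituted carbon at terminal nitrogen path would have the lower barrier does not hold: the barrier in electronic energy above the separated molecules at ωB97M-V/def2-TZVP//B3LYP-D3(BJ)/def2-SVP in the gas phase on the substituted carbon at substituted nitrogen path, 19.8 kcal/mol, is lower than that on the substituted carbon at terminal nitrogen path, 22.0 kcal/mol. On the size of the gap, the blind forecast of 3.0 kcal/mol for the gap by which the substituted carbon at terminal nitrogen path would lie below the other, both barriers taken in electronic energy above the separated molecules at ωB97M-V/def2-TZVP//B3LYP-D3(BJ)/def2-SVP in the gas phase, came out 5.2 kcal/mol too large.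

With both barriers named, I follow each path to its transition state. By bond order is meant the Wiberg bond order in the IAO basis, at B3LYP-D3(BJ)/def2-SVP. The reacting atoms form a ring of five atoms at the transition state on each path. I take the two forming bonds one path at a time. N4-C3 at the transition state of the substituted carbon at terminal nitrogen path, 2.21 Å, is longer than N8-C6, 2.15 Å. On bond order, N8-C6 has covered 34% of the way to its product bond order at the transition state of the substituted carbon at terminal nitrogen path, and N4-C3 has covered 33% of the way to its product bond order.

I write that down and turn to the other pairing. N4-C6 at the transition state of the substituted carbon at substituted nitrogen path, 2.12 Å, is shorter than N8-C3, 2.21 Å. On bond order, N4-C6 has covered 38% of the way to its product bond order at the transition state of the substituted carbon at substituted nitrogen path, and N8-C3 has covered 30% of the way to its product bond order.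

Where do these two saddle points stand along their paths? The transition state is early in both paths.

Now I commit. The substituted carbon at substituted nitrogen path is favoured over the substituted carbon at terminal nitrogen path, of the paths computed. For the gap itself, the barrier in electronic energy above the separated molecules at ωB97M-V/def2-TZVP//B3LYP-D3(BJ)/def2-SVP in the gas phase of the substituted carbon at substituted nitrogen path lies 2.2 kcal/mol below that of the substituted carbon at terminal nitrogen path.

What about the two products? The reaction energy in electronic energy between the separate, relaxed molecules of the two sides at ωB97M-V/def2-TZVP//B3LYP-D3(BJ)/def2-SVP in the gas phase on the substituted carbon at terminal nitrogen path, -33.0 kcal/mol, is lower than that on the substituted carbon at substituted nitrogen path, -31.5 kcal/mol.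

I have one more pair of barriers to set beside these. The barrier in electronic energy above the separated molecules at B3LYP-D3(BJ)/def2-SVP in the gas phase on the substituted carbon at substituted nitrogen path, 13.5 kcal/mol, is lower than that on the substituted carbon at terminal nitrogen path, 15.7 kcal/mol.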